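`CC[C@@:1]1(c2cc(F)cc(F)c2)[CH2:6][C:2](=O)[O:5]1>>CC[C:1](c1cc(F)cc(F)c1)=[CH2:6].O=[C:2]=[O:5]`

`CC[C@@:1]1(c2ccccc2F)[CH2:6][C:2](=O)[O:5]1>>CC[C:1](c1ccccc1F)=[CH2:6].O=[C:2]=[O:5]`

Read from left to right, both reactions drawn here are of one class: each is a loss of carbon dioxide from a beta-lactone ([2+2] cycloreversion to an alkene).

What stays the same in the 3,5-difluorophenyl member and the 2-fluorophenyl member is the beta-lactone ring and the set of bonds that change in it. The ring has four atoms. It runs from C1 to the methylene carbon C6, on to the carbonyl carbon C2, through the ring oxygen O5 and back to C1. Outside the ring, C1 carries an ethyl group and an aryl group, and C2 carries the carbonyl oxygen. In both members the bonds C6-C2 and C1-O5 break, and no bond forms between atoms that are unbonded in the reactant. Of the two remaining ring bonds, C6-C1 rises to a double bond and O5-C2 rises to a double bond. The products are an alkene and carbon dioxide. In the alkene, C6 is a methylene end and C1 carries the ethyl and aryl groups. The carbon dioxide is made up of C2, O5 and the carbonyl oxygen.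

The one group that is changed is the aryl group on C1. It is bonded directly to C1, an atom of the breaking bond C1-O5. In the 3,5-difluorophenyl member the phenyl ring bears two fluorine atoms, at the two positions meta to the carbon bonded to C1. In the 2-fluorophenyl member it bears one fluorine atom, at an ortho position, on a carbon next to the one bonded to C1. No fluorine atom stands on an atom of the lactone ring.

A gap is called only where it is larger than 1.0 kcal/mol; for either member a barrier is the height above the reactant at its lowest located minimum; the level and the medium stay the same throughout: B3LYP-D3(BJ)/def2-SVP, in the gas phase; no structure is optimised anew for the other kind of energy: geometries and harmonic frequencies are those of B3LYP-D3(BJ)/def2-SVP; 298.15 K and 1 atm, ideal gas, are the conditions of the free energies.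

In electronic energy the barrier is 34.0 kcal/mol for the 3,5-difluorophenyl member and 35.1 kcal/mol for the 2-fluorophenyl member: the two lie 1.1 kcal/mol apart, and the 3,5-difluorophenyl member has the lower barrier.

In free energy the calculation gives 30.6 kcal/mol for the 3,5-difluorophenyl member and 31.8 kcal/mol for the 2-fluorophenyl member; the 3,5-difluorophenyl member's is the lower by 1.2 kcal/mol.

The 3,5-difluorophenyl member's barrier moves by -3.4 kcal/mol from electronic energy to free energy, the 2-fluorophenyl member's by -3.3 kcal/mol: the gap (the 2-fluorophenyl member's barrier less the 3,5-difluorophenyl member's) goes from +1.1 kcal/mol to +1.2 kcal/mol and so moves by 0.1 kcal/mol.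

For the 196 pairs counted in this class, which 106 reactions make up, barriers move by 3.1 kcal/mol in the median, gaps by 0.3 kcal/mol, each taken without its sign; in eight of ten pairs the gap moves by 0.7 kcal/mol at most; among the 151 pairs with a called gap in electronic energy the order is the same in free energy for 142, the other way round for none and too close to call for 9; the count holds this pair too.

Should a further pair of this class come up, the gap in free energy is usually found within 0.7 kcal/mol of the gap in electronic energy; the barriers themselves move at least twice as far: 3.1 kcal/mol in the median against 0.3 kcal/mol; these numbers leave aside how near the harmonic treatment comes to the truth.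

For this pair the gap's move is 0.1 kcal/mol: within the 0.7 kcal/mol of eight in ten; the 3,5-difluorophenyl member has the lower barrier in electronic energy and in free energy alike: the order holds.

How often such an estimate holds was counted on some computed cases of the class; for further cases it may hold less often.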